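`Oc1c[cH:5]c([NH2:2])[nH]1`

I start with the ring in which the bonds change. At the saddle point the reacting atoms form a ring of four atoms. I can name three of them at once: N2, H5 and C5. The fourth is the ring carbon that carries the amino group and sits next to C5.

Now the whole step, as drawn: `Oc1c[cH:5]c([NH2:2])[nH]1>>O[C-]1C=[C:5]=C([NH3+:2])N1`. The reactant is `[NH2:2]c1[cH:5]cc(O)[nH]1`, a five-membered ring with one nitrogen in it, a hydroxyl group on one carbon beside that nitrogen and an amino group on the other. H5 sits on C5. I move it. C5-H5 breaks. N2-H5 forms. That is the full list of bonds that change.

What do I get? The product is `[NH3+:2]C1=[C:5]=C[C-](O)N1`. N2 now bears three hydrogens and a formal positive charge. The carbon that bears the hydroxyl group is drawn with a formal negative charge. C5 has no hydrogen left and is drawn with two double bonds, one to each ring neighbour. I commit to this reading and go on.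

The open questions are these. How high is the barrier for this hydrogen shift? How does the number move when the level changes while the geometries stay as they are?

I fix the convention: the level is B3LYP-D3(BJ)/def2-SVP in the gas phase and the energies are given in electronic energy, unless something else is named; a barrier is counted from the minimum at the reactant end of the path.

I take the geometry's own level as my starting point. There the calculation gives a barrier of 87.0 kcal/mol in electronic energy above the minimum at the reactant end of the path at B3LYP-D3(BJ)/def2-SVP in the gas phase. For the step as a whole it gives a reaction energy of 83.0 kcal/mol in electronic energy between the minima at the two ends of the path at B3LYP-D3(BJ)/def2-SVP in the gas phase.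

Next, the same functional and basis set with the dispersion term left off. The calculation gives a barrier of 87.1 kcal/mol in electronic energy above the minimum at the reactant end of the path at B3LYP/def2-SVP//B3LYP-D3(BJ)/def2-SVP in the gas phase. For the change of level, going from B3LYP-D3(BJ)/def2-SVP to B3LYP/def2-SVP//B3LYP-D3(BJ)/def2-SVP, in electronic energy in the gas phase, moves the barrier, counted from the minimum at the reactant end of the path, by 0.1 kcal/mol, which counts as about the same. The two ends of the path come out with a reaction energy of 83.1 kcal/mol in electronic energy between the minima at the two ends of the path at B3LYP/def2-SVP//B3LYP-D3(BJ)/def2-SVP in the gas phase.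

Then the other functional with the other basis set. The calculation gives a barrier of 86.5 kcal/mol in electronic energy above the minimum at the reactant end of the path at ωB97M-V/def2-TZVP//B3LYP-D3(BJ)/def2-SVP in the gas phase. The two ends come out with a reaction energy of 79.7 kcal/mol in electronic energy between the minima at the two ends of the path at ωB97M-V/def2-TZVP//B3LYP-D3(BJ)/def2-SVP in the gas phase. For the barrier, going from B3LYP-D3(BJ)/def2-SVP to ωB97M-V/def2-TZVP//B3LYP-D3(BJ)/def2-SVP, in electronic energy in the gas phase, moves the barrier, counted from the minimum at the reactant end of the path, by 0.5 kcal/mol, which counts as about the same.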